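The trimethylsiloxy member: `C[Si](C)(C)O[C:9]1=[CH:6][C@@H:2](C)[S:5](=O)(=O)[CH2:4]1>>C[Si](C)(C)O[C:9](/[CH:6]=[CH:2]/C)=[CH2:4].O=[S:5]=O`. The fluoro member: `C[C@@H:2]1[CH:6]=[C:9](F)[CH2:4][S:5]1(=O)=O>>C/[CH:2]=[CH:6]/[C:9](F)=[CH2:4].O=[S:5]=O`. The two reactions drawn here belong to one class: read from left to right, each is a cheletropic loss of sulfur dioxide from a 3-sulfolene to a diene.

Same in the trimethylsiloxy member and the fluoro member: a five-membered ring made of S5, C2, C6, C9 and C4. S5 carries two oxygens, and C6 and C9 share the ring's double bond. C2 bears a methyl group and one hydrogen, C6 one hydrogen, and C4 is a methylene.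

Both ring bonds to sulfur break, C2-S5 and C4-S5, and no bond forms between atoms that were apart. C2-C6 rises to a double bond, C9-C4 rises to a double bond, and C6-C9 drops to a single bond.

The one group that is changed sits on C9. In the trimethylsiloxy member, an oxygen links C9 to the silicon of the trimethylsilyl unit; in the fluoro member, a fluorine is bonded to C9 directly. C9 has no bond that breaks, but it is next to C4, the atom that parts from S5, and it is an end of both C6-C9 and C9-C4.

The products are sulfur dioxide, which holds S5 and its two oxygens, and an open-chain diene running C4, C9, C6, C2. That diene keeps the varied group on C9 and the methyl group on C2.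

Each structure is the one optimised at B3LYP-D3(BJ)/def2-SVP, whatever the level of its energy; for either member a barrier is the height above the reactant at its lowest located minimum; all barriers here are electronic energies in the gas phase; two barriers that lie 1.0 kcal/mol or less apart count as too close to call.

The trimethylsiloxy member comes to a barrier of 15.4 kcal/mol at B3LYP/def2-SVP, the fluoro member to one of 17.2 kcal/mol: the trimethylsiloxy member has the lower barrier, by 1.8 kcal/mol.

At B3LYP-D3(BJ)/def2-SVP one finds a barrier of 15.1 kcal/mol for the trimethylsiloxy member and of 18.2 kcal/mol for the fluoro member, a gap of 3.1 kcal/mol with the trimethylsiloxy member as the lower.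

The trimethylsiloxy member's barrier moves by -0.3 kcal/mol from B3LYP/def2-SVP to B3LYP-D3(BJ)/def2-SVP, the fluoro member's by +1.0 kcal/mol; the gap, the fluoro member's barrier less the trimethylsiloxy member's, goes from +1.8 kcal/mol to +3.1 kcal/mol: a move of 1.3 kcal/mol.

For the 438 pairs counted in this class, which 294 reactions make up, the same change of level moves a barrier by 0.6 kcal/mol in the median and a pair's gap by 0.5 kcal/mol, sizes without sign; eight of ten gaps move by 1.1 kcal/mol or less; of the 287 pairs whose gap is called at B3LYP/def2-SVP, the order at B3LYP-D3(BJ)/def2-SVP is the same in 233, the reverse in none and too close to call in 54; this pair is one of those counted.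

If a further pair of this class is in question, the gap at B3LYP-D3(BJ)/def2-SVP is usually found within 1.1 kcal/mol of the gap at B3LYP/def2-SVP; a single barrier moves further, though by less than twice as much: 0.6 kcal/mol in the median against 0.5 kcal/mol; these numbers are on the change of level alone, not on how true either level is.

This pair's own move of the gap, 1.3 kcal/mol, lies beyond the 1.1 kcal/mol that covers eight cases of ten; the order of the two holds, with the trimethylsiloxy member the lower at B3LYP/def2-SVP as at B3LYP-D3(BJ)/def2-SVP.

How often such an estimate holds was counted on some computed cases of the class; for further cases it may hold less often.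

On the same geometries the more reliable ωB97M-V/def2-TZVP gives barriers of 29.4 kcal/mol for the trimethylsiloxy member and 31.2 kcal/mol for the fluoro member.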